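Let us start with what stands on the board. In `C=C[C:9]#[N+:2][O-:4]` the carbon C9 carries a vinyl group on one side and is triply bonded to N2 on the other; N2 bears the positive formal charge and O4 the negative one. In `C[C:6]1=[CH:8]C1` the double bond C8-C6 lies inside a three-membered ring; C6 carries a methyl group, C8 carries a hydrogen, and a methylene joins them.

Now we draw the product, `C=C[C:9]1=[N:2][O:4][C@:6]2(C)C[C@H:8]12`. C9-C8 is a new bond, and O4-C6 is a new bond as well. The triple bond C9-N2 drops to a double bond. The ring bond C8-C6 drops to a single bond. The methyl group ends up on the carbon next to oxygen, and the cyclopropane ring stays intact, fused to the new heterocycle. At the saddle point the reacting atoms C9, N2, O4, C6 and C8 form a ring of five atoms.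

The saddle point and the minima on both sides were optimised at B3LYP-D3(BJ)/def2-SVP, and every other level is a single point on those structures. How high is the barrier, and what does the number do when we change the level? Before any energy, our convention: unless something else is named, an energy here is an electronic energy at B3LYP-D3(BJ)/def2-SVP in the gas phase, and a barrier is counted from the separated molecules.

We take the shifts before the barriers, beginning with the dispersion term, where the calculation finds that at B3LYP-D3(BJ)/def2-SVP, in electronic energy, the D3(BJ) dispersion term lowers the barrier, counted from the separated molecules, by 6.2 kcal/mol. Next we change the basis set as well: set against B3LYP-D3(BJ)/def2-SVP, B3LYP/6-31G(d)//B3LYP-D3(BJ)/def2-SVP raises the barrier, counted from the separated molecules, by 5.2 kcal/mol, both in electronic energy in the gas phase. With dispersion kept and the triple-zeta basis, set against B3LYP-D3(BJ)/def2-SVP, B3LYP-D3(BJ)/def2-TZVP//B3LYP-D3(BJ)/def2-SVP raises the barrier, counted from the separated molecules, by 2.2 kcal/mol, both in electronic energy in the gas phase. Then, in the triple-zeta basis, come two further levels. For one of them, set against B3LYP-D3(BJ)/def2-SVP, M06-2X/def2-TZVP//B3LYP-D3(BJ)/def2-SVP raises the barrier, counted from the separated molecules, by 6.4 kcal/mol, both in electronic energy in the gas phase. For the other, set against B3LYP-D3(BJ)/def2-SVP, PBE0-D3(BJ)/def2-TZVP//B3LYP-D3(BJ)/def2-SVP raises the barrier, counted from the separated molecules, by 2.4 kcal/mol, both in electronic energy in the gas phase.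

Which barriers stand behind these shifts? Computed side by side, keeping the structures of the saddle point and of the minima on both sides as B3LYP-D3(BJ)/def2-SVP gave them, the barrier in electronic energy above the separated molecules in the gas phase is 5.5 kcal/mol at B3LYP-D3(BJ)/def2-SVP, 10.7 kcal/mol at B3LYP/6-31G(d), 11.7 kcal/mol at B3LYP/def2-SVP, 7.8 kcal/mol at B3LYP-D3(BJ)/def2-TZVP, 12.0 kcal/mol at M06-2X/def2-TZVP and 7.9 kcal/mol at PBE0-D3(BJ)/def2-TZVP.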